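What bonds change in the step `COC[C:4]1=[CH:5][C:8](C)(C)[S:6][CH:3]=[CH:9]1>>COC/[C:4]([CH:5]=[C:8](C)C)=[CH:9]/[CH:3]=[S:6]`, and what is its barrier? S6-C8 has to break, S6-C3, C8-C5 and C4-C9 each rise to a double bond, and C5-C4 and C9-C3 each drop to a single bond. The step drawn here, read from left to right, is a six-electron ring opening of a 2H-thiopyran, in which the bond from sulfur to the saturated ring carbon breaks, to an open-chain thiocarbonyl compound with a cis middle double bond. The reactant is a six-membered ring running C4, C5, C8, S6, C3, C9 and back to C4, with double bonds at C5-C4 and C9-C3. S6 is the one heteroatom in the ring and links C3 to C8. C8 is the saturated ring carbon and carries two methyl groups besides its bonds to S6 and C5. C5, C3 and C9 each carry one hydrogen. C4 carries a methoxymethyl group, attached through its methylene carbon. The product is an open chain with a new terminal atom at each end: S6, doubly bound to C3, and C8, an alkene carbon bearing its two methyl groups. C4, with its methoxymethyl group, is one end of the new middle double bond. Both barriers are electronic energies in the gas phase, counted from the reactant at its lowest located minimum, on geometries from B3LYP-D3(BJ)/def2-SVP. +0.1 kcal/mol: by so much this step's barrier moves from B3LYP-D3(BJ)/def2-SVP, 22.0 kcal/mol, to B3LYP-D3(BJ)/def2-TZVP, 22.1 kcal/mol. The median move among 290 steps of its class computed alike is +0.3 kcal/mol; the middle eight tenths reach from +0.1 kcal/mol to +0.7 kcal/mol: this step lies at the lower edge of that span. A small median move, +0.3 kcal/mol: the allowance is what to mind; the barrier at B3LYP-D3(BJ)/def2-TZVP of a next step computed alike is estimated by its barrier at B3LYP-D3(BJ)/def2-SVP with the class's median added, give or take 0.4 kcal/mol: in the class itself that held for eight of ten or more of the steps. This step's own barriers, 22.0 kcal/mol at B3LYP-D3(BJ)/def2-SVP and 22.1 kcal/mol at B3LYP-D3(BJ)/def2-TZVP, differ by 0.1 kcal/mol; the sum with the median is 22.3 kcal/mol, 0.2 kcal/mol the distance left: within the allowance; for this one step adding the median widens the miss. This step belongs to the 290 steps counted. This step's barrier is better taken from ωB97M-V/def2-TZVP, which on the same geometries gives 30.0 kcal/mol.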